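`c1cc2sncc2cc1OCc1nc[c:4]([Br:1])s1.[Cu:3]<-1([N:2]2C(=O)CCC2)<-[n]2ccccc2-c2[n]1cccc2`

Begin with what both sides of the step share: the benzisothiazole, the ether link that joins it to the thiazole, and the five-membered ring of the thiazole itself all come through untouched, and N2 keeps its bond to Cu3. Here is the step: `c1cc2sncc2cc1OCc1nc[c:4]([Br:1])s1.[Cu:3]<-1([N:2]2C(=O)CCC2)<-[n]2ccccc2-c2[n]1cccc2>>[Cu:3]<-1([c:4]2cnc(COc3ccc4sncc4c3)s2)([N:2]2CCCC2=O)([Br:1])<-[n]2ccccc2-c2cccc[n]21`. The neural network potential OrbMol v2 gave the energies and geometries. What sits on the metal? The ligands of Cu3 at the start include bipyridine and a deprotonated pyrrolidinone. Now look at the organic partner, where Br1 sits on C4, the thiazole carbon next to the ring sulfur. At the start the two drawn molecules make up a single complex. The aryl halide is not yet bound to Cu3 at the start, and its approach is part of the climb. In the drawing Cu3-C4 and Cu3-Br1 form while C4-Br1 breaks. What happens here is the cleavage of an aryl-halogen bond at a neutral copper complex, an oxidative addition. All three points were calculated as singlets.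

The forecaster saw the structures, the type of step, the method and a remark on the start, and no number. The forecaster took the metal for an electron-rich centre, with the bipyridine donating strongly and N2 pushing charge onto Cu3, yet it reasoned that copper holds its filled d shell tightly, which made giving electrons to the carbon-bromine antibonding orbital costly. It judged that the electron-poor thiazole helped, with C4 next to the ring sulfur weakening and polarising C4-Br1 and promising a strong bond to the metal, while the distant ether arm did little. It expected a concerted three-centre saddle point with some charge moving from the metal onto bromine, and it reasoned that an uphill step placed that saddle late. The forecaster added that contact between the fragments in the gas phase helped the start and added a little to the barrier. Finally it judged the crowded product costly, and it expected the strong new bonds on Cu3 and the support of the amidate to offset much of that cost, leaving the step moderately uphill.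

What did the calculation find? At the saddle point C4-Br1 is 2.18 Å; it is 1.87 Å in the first minimum and 2.96 Å in the second minimum. The forecast of 2.20 Å for C4-Br1 at the saddle proved 0.02 Å too long. Cu3-C4 passes from 2.05 Å at the saddle point to 1.87 Å in the second minimum. For Cu3-C4 at the saddle point the forecast stood at 1.99 Å, 0.06 Å too short. Cu3-Br1 goes from 2.39 Å in the transition state to 2.32 Å in the second minimum. And N2? At the transition state Cu3-N2 is 1.96 Å, in the second minimum 1.88 Å. And the angles at the metal? At the transition state the angle C4-Cu3-Br1 is 58°, in the second minimum 89°. At the saddle point the angle N2-Cu3-C4 is 94°, in the second minimum 85°.

Now turn to the energies. OrbMol v2 imitates ωB97M-V/def2-TZVPD, and a small network trained at this level on similar steps corrected its electronic energies. Take them in order. The measure is gas-phase electronic energy, from the starting minimum. The calculation gives an activation barrier of 26.1 kcal/mol. Only one starting arrangement and conformer of the partners was followed. The guess for the barrier, 25.0 kcal/mol, was 1.1 kcal/mol too low. The end lies 14.2 kcal/mol above the start. On end minus start the forecaster gave 7.0 kcal/mol, which is 7.2 kcal/mol too low. The second minimum then faces an activation barrier of 11.9 kcal/mol for the way back. One nitrogen of the chelating ligand is held only loosely by copper once this step has ended.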